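`COC(=O)[C:6](C(C)=O)=[N+:2]=[N-:3].C[C:1]#[C:4]Br`

A methyl ester group and an acetyl group sit on the diazo carbon C6, a methyl group sits on the alkyne carbon C1, and a bromine atom sits on the alkyne carbon C4: `COC(=O)[C:6](C(C)=O)=[N+:2]=[N-:3].C[C:1]#[C:4]Br>>COC(=O)[C@@:6]1(C(C)=O)[N:2]=[N:3][C:4](Br)=[C:1]1C`. The step drawn here, read from left to right, is a 1,3-dipolar cycloaddition of a diazo compound to an alkyne. The diazo compound `COC(=O)[C:6](=[N+:2]=[N-:3])C(C)=O` carries a chain of three atoms, C6, N2 and N3, with a formal positive charge on the central nitrogen N2 and a formal negative charge on the terminal nitrogen N3. C6 bears no hydrogen: beside N2 it holds the ester carbonyl carbon and the ketone carbonyl carbon. The alkyne `C[C:1]#[C:4]Br` has two different ends, joined by a triple bond between C1 and C4. Two bonds form in this step. C6-C1 forms between the diazo carbon and the methyl-bearing alkyne carbon. N3-C4 forms between the terminal nitrogen and the bromine-bearing alkyne carbon. C6-N2 drops to a single bond, and C1-C4 drops to a double bond. No atom leaves, and the bromine atom stays on C4. At the saddle point the reacting atoms form a ring of five atoms. The product `COC(=O)[C@@:6]1(C(C)=O)[N:2]=[N:3][C:4](Br)=[C:1]1C` holds a new five-membered ring of C6, N2, N3, C4 and C1, with a double bond drawn between N2 and N3 and no formal charges. C6 is now a stereocentre bearing the ester group, the acetyl group, N2 and C1, while C4 bears bromine and N3, and C1 bears methyl and C6.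

Electronic energies in the gas phase, barriers from the separated molecules; both levels on geometries from B3LYP-D3(BJ)/def2-SVP. From B3LYP-D3(BJ)/def2-SVP to B3LYP-D3(BJ)/def2-TZVP this step's barrier goes from 19.9 kcal/mol to 23.7 kcal/mol: by +3.8 kcal/mol. For that change the class's median is +2.8 kcal/mol over 226 steps computed alike; eight of ten lie between +1.8 kcal/mol and +4.6 kcal/mol; this step lies inside that span. A next step of this class computed alike: its barrier at B3LYP-D3(BJ)/def2-SVP plus the class's median, give or take 1.8 kcal/mol, is what to expect at B3LYP-D3(BJ)/def2-TZVP: it held in eight of ten or more of these steps. On this step itself 19.9 kcal/mol with the median added gives 22.7 kcal/mol, 1.0 kcal/mol from the 23.7 kcal/mol at B3LYP-D3(BJ)/def2-TZVP: within that allowance.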